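Let us start with what is drawn. The reactant is `C[C:1](=[CH2:7])[CH:3]1N[C:6]1(N)[CH2:5]N`. It holds a three-membered ring made of C3, C6 and a nitrogen. C3 carries an isopropenyl group: C1, with a methyl group on it, is joined by a double bond to the methylene end C7. C6 carries an amino group and an aminomethyl arm, whose carbon is C5, and H5 is one of the hydrogens on C5. The product is `C[C:1]([CH3:7])=[CH:3]N/[C:6](N)=[CH:5]\N`, an open chain.

Now we list what has to happen between the two drawings. C7-H5 forms. C5-H5 breaks. The ring bond C6-C3 breaks. C6-C5 rises to a double bond, C1-C3 rises to a double bond, and C7-C1 drops to a single bond. If we trace H5, C5, C6, C3, C1 and C7 around, the reacting atoms form a ring of six atoms at the transition state.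

What would one say from the drawings alone? The forecaster pictured a single pericyclic event, so the path was expected to run through one transition state in one stage. The forecaster reasoned that both nitrogens on C6 would donate toward that carbon as the ring bond loosens, so that the ring bond should give way ahead of the hydrogen. The hydrogen was then expected to be drawn along by the deficiency developing at C6. The forecaster thought that the opening of the small ring would keep the transition state from being late, and it reasoned that the hydrogen's remaining travel would keep it from being early, so the guess was central. For the barrier the forecaster argued that ring opening and amino donation should bring it under that of an ordinary reaction of this type.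

On to the calculation, with two conventions on the board. For the energies, what follows is electronic energy at B3LYP-D3(BJ)/def2-SVP in the gas phase wherever nothing else is named, with each barrier counted from the minimum at the reactant end of the path. For the bonds, by bond order is meant the Wiberg bond order in the IAO basis.

We walk from the reactant end and look at the ring bond and at where H5 stands between its two carbons: 25% into the stretch of the path in which the bonds change, the electronic energy at B3LYP-D3(BJ)/def2-SVP in the gas phase stands at 28.5 kcal/mol above the minimum at the reactant end of the path; C7-H5 is 2.07 Å long (bond order 0.05), C5-H5 is 1.11 Å long (0.88), C6-C3 is 1.86 Å long (0.63).

How high is the top? The calculation gives a 48.6 kcal/mol barrier in electronic energy above the minimum at the reactant end of the path at B3LYP-D3(BJ)/def2-SVP in the gas phase. A single point on the same geometry gives a 58.2 kcal/mol barrier in electronic energy above the minimum at the reactant end of the path at ωB97M-V/def2-TZVP//B3LYP-D3(BJ)/def2-SVP in the gas phase. As to the height, the blind forecast of 28.0 kcal/mol for the barrier in electronic energy above the minimum at the reactant end of the path at B3LYP-D3(BJ)/def2-SVP in the gas phase lies 20.6 kcal/mol under the calculated value.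

Where on the path does that top lie? The blind forecast that the transition state would be central holds: judged by how far the bond changes have come, the transition state is central.

Next we ask in what sequence the bonds go. For the ring bond against the hydrogen's old bond, the forecast that C6-C3 would change before C5-H5 along the path holds: along the path C5-H5 lags behind C6-C3. For the two bonds to H5, along the path C5-H5 and C7-H5 change together.

Is there any pause on the way? The blind forecast that the path would run in one stage holds: the path runs in one stage.

Finally we look at the product end, at the same three bonds once more, where the hydrogen has its new partner: 99% into the stretch of the path in which the bonds change, the electronic energy at B3LYP-D3(BJ)/def2-SVP in the gas phase stands at 27.1 kcal/mol above the minimum at the reactant end of the path; C7-H5 is 1.11 Å long (bond order 0.90), C5-H5 is 2.20 Å long (0.04), C6-C3 is 2.12 Å long (0.06).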